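Study note, for later: start with what sits around the ring in `C[C@H:8]1[CH:1]=[C:9](c2cc(F)cc(F)c2)[CH2:3][C:5](=O)[O:7]1>>C/[CH:8]=[CH:1]\[C:9](c1cc(F)cc(F)c1)=[CH2:3].O=[C:5]=[O:7]`. On the left is a lactone. C8 carries a methyl group and one hydrogen and is the stereocentre of the molecule, and its ring neighbours are O7 and C1. C1 carries one hydrogen and a double bond to C9. C9 bears the aryl group, a phenyl ring with two fluorines, both meta to the point of attachment. C3 is a methylene group between C9 and C5. C5 is the carbonyl carbon, with its exocyclic oxygen, and it is closed to O7 by a single bond. Walking round gives C8, C1, C9, C3, C5, O7 and back to C8, a six-membered ring.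

Now the right side. One product is carbon dioxide, `O=[C:5]=[O:7]`, made of C5, O7 and the carbonyl oxygen. To get it out of the ring, the ring has to open at two places: C3-C5 breaks and C8-O7 breaks. What stays is the diene `[CH2:3]=[C:9](/[CH:1]=[CH:8]\C)c1cc(F)cc(F)c1`, a chain of four carbons running C3, C9, C1, C8. The aryl group is still on C9 and the methyl group is still on C8. C3 is now a terminal methylene group, and C8 has lost its bond to oxygen, so the stereocentre of the lactone is gone. Drawing arrows round the ring accounts for every pair: three double bonds appear on the right where the left has single bonds, and the one ring double bond disappears. No new sigma bond is drawn anywhere, and two molecules leave from one.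

Each number in a solvent rests on single points at the gas-phase geometries, in electronic energy at B3LYP-D3(BJ)/def2-SVP, and is set against the gas phase; the barrier is counted from the minimum at the reactant end of the path; up to 0.5 kcal/mol counts as about the same. The calculation gives this ring opening a barrier of 43.0 kcal/mol in the gas phase. Acetonitrile lowers the barrier by 2.9 kcal/mol in the conductor-like model and lowers it by 2.2 kcal/mol in SMD. Toluene lowers the barrier by 1.5 kcal/mol in the conductor-like model and lowers it by 0.9 kcal/mol in SMD. Acetonitrile leaves the barrier 1.4 kcal/mol below where toluene leaves it, both in the conductor-like model. Charges are IAO charges. The labelled atoms are C8, C1, C9, C3, C5 and O7, the atoms of the ring as drawn, and at them C3-C5 and C8-O7 break, C3-C9, C1-C8 and O7-C5 each rise to a double bond, and C9-C1 drops to a single bond. The labelled atoms bear 0.20 e more charge, whatever its sign, at the transition state than at the reactant end of the path. Of every 100 steps computed alike whose labelled atoms bear over 0.10 e more charge, signs aside, at the transition state, acetonitrile in the conductor-like model lowers the barrier in 64, leaves it about the same in 21 and raises it in 15: this step is one of the 64 with the lower barrier; in SMD acetonitrile lowers this step's barrier.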